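`[H]/N=[C:4](\[O:2]O)[NH:9][CH:7]=C`

Start with the ring of four reacting atoms at the saddle point, C4, O2, C7 and N9, and keep the reaction as drawn in front of you: `[H]/N=[C:4](\[O:2]O)[NH:9][CH:7]=C>>C=[CH:7][O:2]O.N=[C:4]=[NH:9]`. A carbon-oxygen bond forms, a carbon-nitrogen bond breaks, a carbon-oxygen bond breaks and a carbon-nitrogen single bond becomes a double bond: this pattern the step shares with the other members of its class, steps that start from one molecule, all from two public data sets, all recomputed at one level. The sorting looks at the changing bonds and at which of them share an atom, at nothing beyond in the molecule; the members hold up to 10 non-hydrogen atoms. What is the reactant? You are looking at `[H]/N=[C:4](\[O:2]O)[NH:9][CH:7]=C`, an open chain with C4 at its centre. C4 has three neighbours, all of them heteroatoms: an unlabelled imine nitrogen that carries a hydrogen and is joined to C4 by a double bond, then O2 and N9, each joined by a single bond. What sits on O2? O2 belongs to a hydroperoxy group: it is bonded to a second oxygen, and that oxygen bears a hydrogen. And on N9? You find one hydrogen and a vinyl group attached through C7, where C7 carries one hydrogen and a double bond to a methylene end. Which bonds change? C7-O2 forms, N9-C7 breaks, C4-O2 breaks, and N9-C4 rises to a double bond. What comes out? You get two molecules: `C=[CH:7][O:2]O`, where the new C7-O2 bond puts the hydroperoxy group on the vinyl carbon, and `N=[C:4]=[NH:9]`, where C4 now bears two double bonds to nitrogen. The two barriers told here count from the minimum at the reactant end of the path; in this class one molecule passes through the saddle point; all at B3LYP-D3(BJ)/def2-SVP in the gas phase, the geometries and harmonic frequencies too. No vibration is ever at rest; what all of them keep at absolute zero is the zero-point energy, and its change enters the barrier. With zero-point energy the barrier of this step reads 73.0 kcal/mol, in electronic energy 76.7 kcal/mol: they differ by the correction, -3.7 kcal/mol. -3.2 kcal/mol is the median correction over 134 of the class's steps, and -4.0 kcal/mol to -2.3 kcal/mol holds four in five of them; the step told here lies inside that range. An estimate for a further step of the class: its electronic barrier with 3.2 kcal/mol taken off, give or take 0.9 kcal/mol; at least four counted steps in five bear that out. Applied here the rule yields 73.5 kcal/mol, the calculation 73.0 kcal/mol; that leaves 0.5 kcal/mol, which is inside the margin.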